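`C[N+:5](C)(C)[N-:2][C:8](=[O:4])[CH2:7]C#N`

A: Both reactions share one reacting core: a carbonyl carbon C8, double-bonded to O4 and joined to the negatively charged N2, which in turn sits on the positively charged N5 with its three methyl groups. One reaction is `C[N+:5](C)(C)[N-:2][C:8](=[O:4])[CH2:7]C#N>>C[N:5](C)C.N#C[CH2:7][N:2]=[C:8]=[O:4]` and the other is `CC(C)[CH2:7][C:8](=[O:4])[N-:2][N+:5](C)(C)C>>CC(C)[CH2:7][N:2]=[C:8]=[O:4].C[N:5](C)C`.

B: And in each, what happens to that core?

A: C7 moves from C8 over to N2. C7-N2 forms, C7-C8 breaks and N2-N5 breaks, and N5 leaves with its methyl groups as a neutral amine. C8 then carries double bonds to both N2 and O4.

B: What differs between the two?

A: One group, the one on C8: cyanomethyl in one member, isobutyl in the other. Its methylene end is C7, so the migrating atom belongs to the varied group itself, and the rest of that group sits right next to a reacting atom.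

B: Then the questions are plain. How high is the barrier in each member? Which of the three drawn bonds responds to the exchange at the transition state?

A: For the energies, barriers are counted from the reactant at its lowest located minimum; unless something else is named they are given in electronic energy, in the gas phase, at ωB97M-V/def2-TZVP//B3LYP-D3(BJ)/def2-SVP. In the calculation, going from the cyanomethyl member to the isobutyl member lowers the barrier in electronic energy above the reactant at its lowest located minimum at ωB97M-V/def2-TZVP//B3LYP-D3(BJ)/def2-SVP in the gas phase by 5.5 kcal/mol, from 42.2 kcal/mol to 36.7 kcal/mol.

B: Now each transition state. What do the bond figures and charges refer to?

A: By bond order is meant the Wiberg bond order in the IAO basis, by charge the IAO charge, at B3LYP-D3(BJ)/def2-SVP.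

B: Start with the bond that holds the group, C7-C8. How far has it come?

A: Here the share of its change in bond order that C7-C8 has made at the transition state of the isobutyl member, 48%, is smaller than that at the transition state of the cyanomethyl member, 57%.

B: And C7-N2, the bond that the same carbon forms on its other side?

A: At that end, the two members are about the same in the share of its change in bond order that C7-N2 has made and the charge on N2, all at the transition state.

B: That leaves N2-N5, the bond to the departing nitrogen.

A: For this bond, the share of its change in bond order that N2-N5 has made at the transition state of the cyanomethyl member, 71%, is smaller than that at the transition state of the isobutyl member, 77%.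

B: How do the bonds stand against each other inside each member?

A: At the transition state of the cyanomethyl member, N2-N5 is further along than C7-N2. At the transition state of the isobutyl member, C7-N2 is less advanced than N2-N5, and at the transition state of the isobutyl member, C7-C8 is less advanced than N2-N5.

B: Where along the path does the saddle point stand?

A: The transition state is central in both members.

B: Where does the step end, with the two products apart?

A: The reaction energy in electronic energy between the separate, relaxed molecules of the two sides at ωB97M-V/def2-TZVP//B3LYP-D3(BJ)/def2-SVP in the gas phase for the isobutyl member, -14.9 kcal/mol, is lower than that for the cyanomethyl member, -7.3 kcal/mol.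

B: Now the charges on N5 and C8.

A: The charge on N5 at the transition state of the cyanomethyl member, -0.10 e, is more positive than that at the transition state of the isobutyl member, -0.13 e. At the carbonyl carbon, the charge on C8 at the transition state of the isobutyl member, 0.42 e, is more negative than that at the transition state of the cyanomethyl member, 0.45 e.

B: And C7, the carbon that carries the change?

A: The charge on C7 at the transition state of the cyanomethyl member, -0.28 e, is more negative than that at the transition state of the isobutyl member, -0.19 e.

B: Does the barrier go along with the charge on C7 at the transition state?

A: In this pair the lower barrier in electronic energy above the reactant at its lowest located minimum at ωB97M-V/def2-TZVP//B3LYP-D3(BJ)/def2-SVP in the gas phase goes with the less negative charge on C7 at the transition state.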